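`[H]/N=[CH:6]/[N:4](C)[C:3](O)=[O:1]`

The ring of four reacting atoms at the saddle point, C6, N4, C3 and O1, belongs to this step of one molecule: `[H]/N=[CH:6]/[N:4](C)[C:3](O)=[O:1]>>[H]/N=[CH:6]/[O:1]/[C:3](O)=[N:4]/C`. In this step, as in every member of its class, a carbon-oxygen bond forms, a carbon-nitrogen bond breaks, a carbon-nitrogen single bond becomes a double bond and a carbon-oxygen double bond becomes a single bond; the members are steps that start from one molecule, all from two public data sets and recomputed here. Membership goes by the changing bonds and by which of them share an atom, not by what else the molecule bears; the largest member has 10 non-hydrogen atoms. The reactant is a carbamic acid, built from seven non-hydrogen atoms, and its nitrogen N4 carries no hydrogen. N4 is a tertiary nitrogen that bears a methyl group, the carbonyl carbon C3 and the carbon C6. C6 is the carbon of an iminomethyl group: apart from N4, it bears one hydrogen and a double bond to an imine nitrogen, which in turn bears a hydrogen. C3 bears a hydroxyl group in addition to N4 and the carbonyl oxygen O1. O1 is terminal and is bound to C3 alone. The drawing links O1 to C6 through C3 and N4, and the reactant has no C6-O1 bond. In the step, C6-O1 forms and N4-C6 breaks. N4-C3 rises to a double bond, and C3-O1 drops to a single bond. The product is an isomer of the reactant in which O1 bridges C6 and C3. C6 now bears O1 where the reactant has N4, and N4 bears only the methyl group and its double bond to C3. In this class one molecule passes through the saddle point; level, geometries and harmonic frequencies: B3LYP-D3(BJ)/def2-SVP; an ideal gas, 298.15 K, 1 atm; barriers count from the minimum at the reactant end of the path. Three terms lead from the electronic barrier to the free energy of activation: zero-point energy, thermal enthalpy, and minus the temperature times the entropy, each as a change. This step's barrier is 62.9 kcal/mol in electronic energy and 60.1 kcal/mol in free energy: a correction of -2.8 kcal/mol. One molecule keeps its translation and nearly all its rotation: the entropy term alone comes to -0.4 kcal/mol. Four in five of 111 counted steps of the class show a correction from -3.1 kcal/mol to -1.1 kcal/mol, median -2.3 kcal/mol; this step's correction lies inside that range. An estimate for a further step of the class: its electronic barrier with 2.3 kcal/mol taken off, give or take 1.2 kcal/mol; at least four counted steps in five bear that out. Here: 62.9 kcal/mol less 2.3 kcal/mol leaves 60.6 kcal/mol, against 60.1 kcal/mol computed: 0.5 kcal/mol apart, inside the margin.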